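`Cc1cc(C#N)cc(C)c1Oc1nc(Nc2ccc(C#N)cc2)ncc1[S:1][CH2:5][C:7]([N:3]1[CH2:2]CSC[CH2:4]1)=[O:6]`

Reading from the left end, a benzene ring carries a nitrile group and methyl groups on both sides of an ether oxygen, and that oxygen joins a pyrimidine ring. The pyrimidine carries an amino nitrogen bearing a cyanophenyl group between its ring nitrogens, and S1 on the carbon beside the ether link. From S1 the chain runs through the methylene C5 to the carbonyl carbon C7, which bears O6 and is bonded to N3, the nitrogen of a saturated ring in which C2 and C4 flank N3 and a sulfur sits opposite. The moving part is the bond C7-N3. No bond forms or breaks: this is a turn about the carbon-nitrogen bond in a tertiary amide. The drawing makes C4 and C2 equivalent: the two ends differ only in how the rest is folded. C4 and C2 trade places: C4 is on the side of O6 in the form it leaves, C2 in the form it reaches. Behind energies and structures stands a neural network potential named OrbMol v2.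

The forecaster began from the amide bond C7-N3, where donation from the nitrogen lone pair into the carbonyl gave partial double character, and reasoned that rotation had to break this overlap. At the saddle point N3 was pictured as pyramidal, with its lone pair lying roughly in the carbonyl plane and the bond stretched to almost a single length. The gas phase offered nothing around the molecule to stabilise the more polar planar form, which pointed to a lower barrier, and simple dialkyl amides served as the reference. The ring methylene groups C2 and C4 were seen to press on the substituted methylene C5 in the planar form, and twisting was taken to relieve part of this strain and trim the barrier. The electronegative sulfur on C5 was judged to make the carbonyl a little more electron-demanding, offsetting a little of that reduction, and the final estimate landed just below the reference range. As C2 and C4 were equivalent by connectivity, the end was taken to differ from the start only in conformation, in the exchange of ring positions relative to the side chain and in contacts with the distant aromatic system. With the start as the reference minimum and the end free to relax somewhat differently, the forecaster settled on a small positive energy difference.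

C7-N3 passes from 1.37 Å in the form it leaves to 1.44 Å in the transition structure and to 1.36 Å in the form it reaches. For the axis at the saddle point the guess was 1.45 Å, 0.01 Å too long. The angle sum at N3 is 359° in the form it leaves, about 330° at the saddle point and 358° in the form it reaches. The torsion O6-C7-N3-C4 passes from about 10° in the form it leaves to 63° at the transition state and to about 170° in the form it reaches, and in the form it leaves the torsion angle O6-C7-N3-C2 is about 175°, at the transition state -61°, in the form it reaches about 5°. At the saddle point both groups on N3 lean toward O6, one on each face of the carbonyl plane. C7-C5 goes from 1.52 Å through 1.51 Å in the transition state to 1.52 Å. C5-C7 turns as well on the way: the torsion angle S1-C5-C7-O6 passes from about 80° in the form it leaves to -1° at the saddle point and to about -105° in the form it reaches. The zero is the starting form, with gas-phase electronic energy. The step passes through a saddle point 15.3 kcal/mol above the start. A single initial conformer lies behind the barrier. The forecast of 15.5 kcal/mol for the barrier ended up 0.2 kcal/mol too high. Just one of the two paths over the top was computed. The profile also holds a barrier of 18.7 kcal/mol for the way back. The step ends 3.4 kcal/mol below its start. The guess of 0.3 kcal/mol for end minus start ended up 3.7 kcal/mol too high. The potential imitates ωB97M-V in def2-TZVPD.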